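Bonds first: in `[N-:4]=[N+:1]=[O:3].C[C:2](C)=[CH:9]C1CCCC1>>C[C:2]1(C)[N:4]=[N:1][O:3][C@@H:9]1C1CCCC1` two new bonds have to be made, O3-C9 and N4-C2. The step drawn here, read from left to right, is a 1,3-dipolar cycloaddition of nitrous oxide to an alkene. The small partner, `[N-:4]=[N+:1]=[O:3]`, is a three-atom chain with N1 in the middle, carrying the formal positive charge; N4 at one end carries the formal negative charge, and O3 is the other end. The alkene, `C[C:2](C)=[CH:9]C1CCCC1`, has its double bond between C2 and C9. C2 carries two methyl groups, and C9 carries one hydrogen and a cyclopentyl ring. The oxygen end of the chain bonds to C9, the carbon with the hydrogen and the cyclopentyl ring, and the nitrogen end bonds to C2, the carbon with the two methyl groups. C9-C2 drops to a single bond, and O3-N1 drops to a single bond. The product, `C[C:2]1(C)[N:4]=[N:1][O:3][C@@H:9]1C1CCCC1`, has no formal charges and has a new five-membered ring of C2, N4, N1, O3 and C9 that holds a nitrogen-nitrogen double bond; C9 is drawn as a stereocentre. In this class two molecules meet at the saddle point; level, geometries and harmonic frequencies: B3LYP-D3(BJ)/def2-SVP, gas phase; both barriers count from the separated molecules. A barrier with zero-point energy is the electronic barrier plus the change in the energy that vibrations retain at absolute zero. A barrier of 23.6 kcal/mol with zero-point energy stands beside this step's electronic barrier of 22.6 kcal/mol: the correction is +1.0 kcal/mol. 284 steps counted for the class: a median correction of +1.0 kcal/mol, four in five between +0.7 kcal/mol and +1.2 kcal/mol; this step's correction lies inside that range. The electronic barrier of a further step, raised by 1.0 kcal/mol, estimates the barrier with zero-point energy; the margin, 0.3 kcal/mol, was enough for at least four in five counted steps. 22.6 kcal/mol plus 1.0 kcal/mol makes 23.6 kcal/mol; computed: 23.6 kcal/mol; the gap, 0.0 kcal/mol, lies inside the margin.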